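`C[Se@:2](=[O:8])[C:7](C)(C)[CH2:1]CC1CC1`

The selenium atom Se2 of the reactant carries a methyl group, the oxygen O8 and the carbon C7. C7 bears two methyl groups of its own, and its neighbour C1 is a methylene carbon that holds the hydrogen H1 and a cyclopropylmethyl group. The step as drawn is `C[Se@:2](=[O:8])[C:7](C)(C)[CH2:1]CC1CC1>>C[Se:2][OH:8].C[C:7](C)=[CH:1]CC1CC1`.

The step drawn here, read from left to right, is a selenoxide syn elimination.

The drawing settles which bonds change. H1-O8 forms, H1-C1 breaks and C7-Se2 breaks, C1-C7 rises to a double bond, and Se2-O8 drops to a single bond. Selenium leaves with O8 and H1 as `C[Se]O`, and the carbon skeleton remains as `CC(C)=CCC1CC1`. The saddle point and the minima on both sides were optimised at B3LYP-D3(BJ)/def2-SVP, in the gas phase; every other level named below is a single point on those structures.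

How high is the barrier at the level that produced the structures? Unless something else is named, barriers are counted from the reactant at its lowest located minimum and given in electronic energy, in the gas phase, at B3LYP-D3(BJ)/def2-SVP. For this saddle point the calculation gives a barrier of 15.8 kcal/mol at B3LYP-D3(BJ)/def2-SVP in the gas phase, in electronic energy, above the reactant at its lowest located minimum.

What do the other levels give for the same saddle point? The single point in the same basis set, with the dispersion term left out, gives a barrier of 13.8 kcal/mol at B3LYP/def2-SVP//B3LYP-D3(BJ)/def2-SVP in the gas phase, in electronic energy, above the reactant at its lowest located minimum. In the other basis set, the computed value is a barrier of 16.1 kcal/mol at B3LYP/6-31G(d)//B3LYP-D3(BJ)/def2-SVP in the gas phase, in electronic energy, above the reactant at its lowest located minimum. The remaining level uses that basis set too and returns a barrier of 23.2 kcal/mol at M06-2X/6-31G(d)//B3LYP-D3(BJ)/def2-SVP in the gas phase, in electronic energy, above the reactant at its lowest located minimum.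

What do these levels give for the two ends of the step, the reactant on one side and the two products on the other? The step has a reaction energy of 1.0 kcal/mol at B3LYP-D3(BJ)/def2-SVP in the gas phase, in electronic energy, between the separate, relaxed molecules of the two sides. The single point in the same basis set assigns it a reaction energy of -11.0 kcal/mol at B3LYP/def2-SVP//B3LYP-D3(BJ)/def2-SVP in the gas phase, in electronic energy, between the separate, relaxed molecules of the two sides. In the other basis set it comes out with a reaction energy of -8.6 kcal/mol at B3LYP/6-31G(d)//B3LYP-D3(BJ)/def2-SVP in the gas phase, in electronic energy, between the separate, relaxed molecules of the two sides. The remaining level assigns it a reaction energy of 0.8 kcal/mol at M06-2X/6-31G(d)//B3LYP-D3(BJ)/def2-SVP in the gas phase, in electronic energy, between the separate, relaxed molecules of the two sides.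

How far, then, does each barrier stand from the value at the level of the structures? Take the dispersion term on its own: at B3LYP-D3(BJ)/def2-SVP, in electronic energy, the D3(BJ) dispersion term raises the barrier, counted from the reactant at its lowest located minimum, by 2.0 kcal/mol. For the level in the other basis set, with B3LYP-D3(BJ)/def2-SVP as the reference, B3LYP/6-31G(d)//B3LYP-D3(BJ)/def2-SVP moves the barrier, counted from the reactant at its lowest located minimum, by no more than 0.3 kcal/mol, in electronic energy in the gas phase: the two values count as about the same (this shift includes the effect of dropping the dispersion correction). And for the last level of the row, with B3LYP-D3(BJ)/def2-SVP as the reference, M06-2X/6-31G(d)//B3LYP-D3(BJ)/def2-SVP gives a barrier, counted from the reactant at its lowest located minimum, that is 7.4 kcal/mol higher, in electronic energy in the gas phase.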